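`O=[C:5]=[CH:9]Br.O=[N+]([O-])c1cccc([CH:2]=[O:8])c1`

Two bonds to make and two to take down in order: C9-C2 forms and C5-O8 forms, while C9-C5 drops to a single bond and C2-O8 drops to a single bond, all in the same step. As drawn, no bond comes apart entirely. The whole reaction: `O=[C:5]=[CH:9]Br.O=[N+]([O-])c1cccc([CH:2]=[O:8])c1>>O=[N+]([O-])c1cccc([C@@H:2]2[C@H:9](Br)[C:5](=O)[O:8]2)c1`.

One molecule is bromoketene, `O=[C:5]=[CH:9]Br`. C5 is the middle carbon of the cumulated chain, double-bonded to C9 on one side and to an unlabelled oxygen on the other. C9 is the end carbon of that chain and carries one hydrogen and the bromine.

The other molecule is meta-nitrobenzaldehyde, `O=[N+]([O-])c1cccc([CH:2]=[O:8])c1`. C2 is the aldehyde carbon, carrying one hydrogen and the benzene ring, and O8 is the aldehyde oxygen. The nitro group stands on the benzene ring with one ring carbon between its point of attachment and the carbon that bears C2. As drawn, its nitrogen has a formal positive charge and one of its oxygens a formal negative charge.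

The product is a four-membered cyclic ester, `O=[N+]([O-])c1cccc([C@@H:2]2[C@H:9](Br)[C:5](=O)[O:8]2)c1`. Its ring runs C2, C9, C5, O8 and back to C2. The bromine and its hydrogen stay on C9, which is now a ring carbon. The unlabelled oxygen stays on C5 as the carbonyl oxygen of the cyclic ester. The nitrophenyl group stays on C2, next to the ring oxygen O8, with the nitro group in its original ring position. Bromine and nitrophenyl therefore end up on neighbouring ring carbons, and C2 and C9 are both stereocentres, each with a defined configuration in the drawn product.

This reaction's class has a card, which rests on 40 reactions of our own computing; each is, as drawn, a [2+2] cycloaddition of a ketene with a carbonyl compound to a beta-lactone, and has a path that joins its two ends; all of them pair a monosubstituted ketene with an aromatic aldehyde; of this reaction the same holds, and the card was counted without it. At ωB97M-V/def2-TZVP//B3LYP-D3(BJ)/def2-SVP in the gas phase, all energies are electronic; a barrier counts from the separated molecules. The card's barriers have a median of 19.0 kcal/mol, which is the card's estimate for this reaction; eight of ten lie between 12.4 kcal/mol and 24.0 kcal/mol. As an estimate for a member left out, the median of the others has a mean absolute error of 3.7 kcal/mol; for 30% of the members it lies within two kcal/mol. For this reaction the calculation gives a barrier of 20.3 kcal/mol. That lies inside the span of the card's middle eight tenths. At 1.3 kcal/mol too low, the estimate's miss is smaller than the card's mean error of 3.7 kcal/mol. At the saddle point, C9-C2 measures 2.45 Å to 2.60 Å in eight of ten of the card's reactions; the estimate, their median, is 2.54 Å, the calculated length 2.43 Å, 0.11 Å apart; C5-O8 measures 1.62 Å to 1.78 Å in eight of ten of the card's reactions; the estimate, their median, is 1.70 Å, the calculated length 1.72 Å, 0.02 Å apart. Which of the two forming bonds is the longer, the estimate has right: C9-C2. By how far its bonds have changed, this is an early transition state.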